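I start with what is drawn: `C[C:3]1=[N+:7]([O-:2])CCC1.c1coc(C[C:5]#[CH:6])n1>>C[C@@:3]12CCC[N:7]1[O:2][CH:6]=[C:5]2Cc1ncco1`. A methyl group sits on C3. C3 is double-bonded to N7, and N7 carries O2 with its negative charge. A chain of three methylene groups closes the nitrone ring back onto C3. On the other partner, C6 is the alkyne end and carries one hydrogen. A methylene group on C5 leads to an oxazole ring. So I commit to the bonds: C3-C5 forms and O2-C6 forms. C3-N7 drops to a single bond. C5-C6 drops to a double bond. The step ends in `C[C@@]12CCCN1OC=C2Cc1ncco1`.

As drawn, from left to right, this step is a 1,3-dipolar cycloaddition of a nitrone to an alkyne.

How high should the barrier be? The forecaster reasoned that this alkyne would be a poor partner for the nitrone. It reasoned that the methyl group on C3 would raise the barrier further. The forecaster judged that the oxazole ring would exert little electronic influence. And the energy of the whole step? It reasoned that two new sigma bonds would replace two pi bonds, and that a weak alkyne pi bond would make the step more exothermic than with an alkene. It thought that lost nitrone conjugation and a new quaternary centre would offset part of this.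

Now I need energies. What follows is electronic energy at ωB97M-V/def2-TZVP on geometries from B3LYP-D3(BJ)/def2-SVP in the gas phase, with each barrier counted from the separated molecules, wherever nothing else is named.

I take the separated molecules as my zero. The calculation gives a barrier of 12.4 kcal/mol at ωB97M-V/def2-TZVP//B3LYP-D3(BJ)/def2-SVP in the gas phase, in electronic energy, above the separated molecules. The blind forecast of 19.0 kcal/mol for the barrier in electronic energy above the separated molecules at ωB97M-V/def2-TZVP//B3LYP-D3(BJ)/def2-SVP in the gas phase proved 6.6 kcal/mol too high.

Next I ask where the count starts. The two partners also form a complex, and that minimum is a starting point of its own. From the complex I get a barrier of 21.8 kcal/mol at ωB97M-V/def2-TZVP//B3LYP-D3(BJ)/def2-SVP in the gas phase, in electronic energy, above the complex of the two partners. I now set the two zeros side by side on the method of the geometries. Counted from the complex of the two partners the barrier in electronic energy at B3LYP-D3(BJ)/def2-SVP in the gas phase is 12.1 kcal/mol higher than counted from the separated molecules. The depth of the complex is no sharp number here: in a double-zeta basis close partners borrow each other's basis functions, and that lowers both the complex and the transition state by a few kcal/mol against the separated molecules.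

Now I keep the geometries and change the method. On the geometries optimised at B3LYP-D3(BJ)/def2-SVP, the saddle point's and those of the minima on both sides, the barrier in electronic energy above the separated molecules in the gas phase comes to 7.3 kcal/mol at B3LYP-D3(BJ)/def2-SVP, 17.4 kcal/mol at B3LYP/6-31G(d), 13.1 kcal/mol at B3LYP-D3(BJ)/def2-TZVP, 9.4 kcal/mol at M06-2X/6-31G(d) and 12.4 kcal/mol at ωB97M-V/def2-TZVP. I take the comparisons one at a time. To begin, from B3LYP-D3(BJ)/def2-SVP to B3LYP/6-31G(d)//B3LYP-D3(BJ)/def2-SVP the barrier, counted from the separated molecules, rises by 10.1 kcal/mol; both barriers are in electronic energy in the gas phase. Next, from B3LYP-D3(BJ)/def2-SVP to B3LYP-D3(BJ)/def2-TZVP//B3LYP-D3(BJ)/def2-SVP the barrier, counted from the separated molecules, rises by 5.8 kcal/mol; both barriers are in electronic energy in the gas phase. The third comparison is this one: from B3LYP-D3(BJ)/def2-SVP to M06-2X/6-31G(d)//B3LYP-D3(BJ)/def2-SVP the barrier, counted from the separated molecules, rises by 2.1 kcal/mol; both barriers are in electronic energy in the gas phase.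

Continuum solvent comes last, with two models for each of two solvents. I begin with the conductor-like model: at B3LYP-D3(BJ)/def2-SVP, in electronic energy, a conductor-like polarizable continuum model of toluene in place of the gas phase raises the barrier, counted from the separated molecules, by 3.0 kcal/mol. Its partner reads alike in form: at B3LYP-D3(BJ)/def2-SVP, in electronic energy, the SMD (solvation model based on density) continuum model of toluene in place of the gas phase raises the barrier, counted from the separated molecules, by 3.2 kcal/mol. Then comes the other solvent: at B3LYP-D3(BJ)/def2-SVP, in electronic energy, a conductor-like polarizable continuum model of acetonitrile in place of the gas phase raises the barrier, counted from the separated molecules, by 5.6 kcal/mol. Finally, at B3LYP-D3(BJ)/def2-SVP, in electronic energy, the SMD (solvation model based on density) continuum model of acetonitrile in place of the gas phase raises the barrier, counted from the separated molecules, by 5.2 kcal/mol.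

That leaves where the step leads. The path shows a -38.1 kcal/mol reaction energy at ωB97M-V/def2-TZVP//B3LYP-D3(BJ)/def2-SVP in the gas phase, in electronic energy, between the minima at the two ends of the path. The same path has a -34.6 kcal/mol reaction energy at B3LYP-D3(BJ)/def2-SVP in the gas phase, in electronic energy, between the minima at the two ends of the path. The two sides show a -48.8 kcal/mol reaction energy at ωB97M-V/def2-TZVP//B3LYP-D3(BJ)/def2-SVP in the gas phase, in electronic energy, between the separate, relaxed molecules of the two sides. The blind forecast of -41.0 kcal/mol for the reaction energy in electronic energy between the separate, relaxed molecules of the two sides at ωB97M-V/def2-TZVP//B3LYP-D3(BJ)/def2-SVP in the gas phase proved 7.8 kcal/mol too high.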